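The reaction under discussion is `N#Cc1ccc([N:7]=[N+:1]=[N-:4])cc1.C[C:5]#[CH:2]>>C[c:5]1[n:4][n:1][n:7](-c2ccc(C#N)cc2)[cH:2]1`. On the azide side, N7 carries a benzene ring, and a cyano group stands on the ring carbon para to the one bonded to N7. The cyano group is therefore attached to none of the reacting atoms. The three nitrogen atoms form a chain, N7, N1 and N4, with the formal positive charge on N1 and the formal negative charge on N4. N4 carries no substituent. On the alkyne side, C5 bears a methyl group and C2 bears a hydrogen atom, and these two carbons share a triple bond. As drawn, from left to right, this step is a 1,3-dipolar cycloaddition of an azide to an alkyne.

As drawn, N7-C2 forms and N4-C5 forms. The product is drawn with a five-membered ring. In that ring, N4 is bonded to the methyl-bearing C5, and N7 is bonded to the hydrogen-bearing C2. N1 stands between N4 and N7, and the benzene ring stays on N7. The two drawings leave open how the energy runs between these two sides, and where along the way the transition state stands.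

Here the level is B3LYP-D3(BJ)/def2-SVP in the gas phase, energies are told in electronic energy and a barrier is measured from the complex of the two partners, save where something else is named. Throughout, the bond orders are of Wiberg's kind, in the IAO basis and the charges are IAO charges.

How far apart do N7 and C2, and N4 and C5, stand near the start of the stretch in which the bonds change? The point at 2% of the stretch of the path in which the bonds change has an electronic energy at B3LYP-D3(BJ)/def2-SVP in the gas phase of 13.2 kcal/mol above the complex of the two partners, with 2.47 Å for N7-C2 (bond order 0.07), 2.53 Å for N4-C5 (0.07).

Where does the transition state lie? The transition state lies at 31% of the stretch of the path in which the bonds change.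

How high does it stand? The calculation gives a 19.6 kcal/mol barrier at B3LYP-D3(BJ)/def2-SVP in the gas phase, in electronic energy, above the complex of the two partners. Beside it stands a 24.3 kcal/mol barrier at ωB97M-V/def2-TZVP//B3LYP-D3(BJ)/def2-SVP in the gas phase, in electronic energy, above the complex of the two partners.

How far have the bond changes come at the transition state? Judged by how far the bond changes have come at the transition state, 23% on average (under 40% early, over 60% late), the transition state is early; the per cent of the stretch says where it lies on the way, which is another measure. Along the whole route, the path has a single stage.

And at the point nearest the close of the stretch, what lengths and bond orders do N7-C2 and N4-C5 have? The point at 98% of the stretch of the path in which the bonds change has an electronic energy at B3LYP-D3(BJ)/def2-SVP in the gas phase of 43.8 kcal/mol below the complex of the two partners, with 1.50 Å for N7-C2 (bond order 1.12), 1.39 Å for N4-C5 (1.24).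

The point at 98% of that stretch is not the path's end: its energy stands 20.7 kcal/mol above the minimum at the product end of the path. The full path has a -64.5 kcal/mol reaction energy at B3LYP-D3(BJ)/def2-SVP in the gas phase, in electronic energy, between the minima at the two ends of the path.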